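In `[CH2:1]=[C:4](Cl)[CH:6]=[O:9]`, chlorine sits on C4. That carbon is double-bonded to the methylene end C1, and its other neighbour is the aldehyde carbon C6, which bears O9 by a double bond. In `[CH:2]1=[CH:3]OCCC1`, a six-membered ring with three methylene groups and one ring oxygen, that oxygen sits on C3, and C3 is double-bonded to C2. The step as drawn is `Cl[C:4](=[CH2:1])[CH:6]=[O:9].C1CO[CH:3]=[CH:2]C1>>Cl[C:4]1=[CH:6][O:9][C@@H:2]2CCCO[C@@H:3]2[CH2:1]1`. The step drawn here, read from left to right, is a hetero-Diels-Alder reaction of a heterodiene with an alkene.

What is new on the product side? Two bonds form: C1-C3 joins the methylene end to the carbon bearing the ring oxygen, and O9-C2 joins the aldehyde oxygen to the other alkene carbon. The product `Cl[C:4]1=[CH:6][O:9][C@@H:2]2CCCO[C@@H:3]2[CH2:1]1` has a new six-membered ring of C1, C3, C2, O9, C6 and C4, fused to the ring of `[CH:2]1=[CH:3]OCCC1` along C3-C2.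

Which bonds are gone? None breaks outright. C1-C4, C6-O9 and C3-C2 each drop to a single bond, and C4-C6 rises to a double bond.

What do the reacting atoms carry in the product? C2 and C3 each have one hydrogen and are drawn as stereocentres, with O9 on C2 and the ring oxygen on C3. Chlorine stands at one end of the new double bond, and O9 is attached at the other.

Reaction energies are differences between the separate, relaxed molecules of the two sides; both levels are run on one set of geometries, from B3LYP-D3(BJ)/def2-SVP; the energies are electronic, in the gas phase. At B3LYP/def2-SVP this step's reaction energy is -24.4 kcal/mol; at B3LYP-D3(BJ)/def2-SVP it is -31.3 kcal/mol: the reaction energy shifts by -6.9 kcal/mol. Within the class, over 174 counted steps, the same change of level shifts the reaction energy by -6.8 kcal/mol in the median, by -8.8 kcal/mol to -5.6 kcal/mol in eight of ten; this step is among those counted and lies inside that span. As to a further step of the class, take 6.8 kcal/mol off its reaction energy at B3LYP/def2-SVP to estimate the one at B3LYP-D3(BJ)/def2-SVP, usually to within 2.0 kcal/mol, as far as that span reaches from the median; it is the shift's spread that the margin measures: how near either level comes to the true value is another matter. For this step the rule yields -24.4 kcal/mol less 6.8 kcal/mol, that is -31.2 kcal/mol, where B3LYP-D3(BJ)/def2-SVP gives -31.3 kcal/mol; the difference, 0.1 kcal/mol, is inside the margin.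

How often such an estimate holds was counted on some computed cases of the class; for further cases it may hold less often.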